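`Fc1ccccc1[C@@H:5]([CH3:9])[O:3][CH:8]=[O:6]>>Fc1ccccc1[CH:5]=[CH2:9].[O:3]=[CH:8][OH:6]`

`O=C(C(F)(F)F)[C@H:5]([CH3:9])[O:3][CH:8]=[O:6]>>O=C(C(F)(F)F)[CH:5]=[CH2:9].[O:3]=[CH:8][OH:6]`

As drawn, from left to right, either reaction is an ester pyrolysis (syn elimination of an acid from a carboxylic or carbonic ester).

One change between the two structures: the group on C5. The 2-fluorophenyl member has a benzene ring there, bonded to C5 through a ring carbon, with fluorine on the neighbouring ring carbon. The trifluoroacetyl member has a ketone carbonyl there, its carbon bonded to C5 and to a trifluoromethyl group. Everything else is shared. Each molecule is a formate ester of a secondary alcohol: C5 carries one hydrogen, the methyl carbon C9 and the ester oxygen O3; O3 is bonded to C8, which carries one hydrogen and the carbonyl oxygen O6. In both reactions H9-O6 forms, H9-C9 breaks and C5-O3 breaks. C9-C5 rises to a double bond, O3-C8 rises to a double bond, and C8-O6 drops to a single bond. The reacting atoms C9, H9, O6, C8, O3 and C5 form a ring of six atoms at the transition state. The changed group stands directly on C5, an atom of that ring, and stays there in the product. Products: formic acid from both, plus ortho-fluorostyrene from the 2-fluorophenyl member and trifluoromethyl vinyl ketone from the trifluoroacetyl member.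

The barriers are told in electronic energy, in the gas phase; either member's barrier starts from the reactant at its lowest located minimum; two barriers that lie 1.0 kcal/mol or less apart count as too close to call; the energies at both levels rest on the geometries optimised at B3LYP-D3(BJ)/def2-SVP.

At M06-2X/def2-TZVP the calculation gives 52.6 kcal/mol for the 2-fluorophenyl member and 56.0 kcal/mol for the trifluoroacetyl member; the 2-fluorophenyl member's is the lower by 3.4 kcal/mol.

For the 2-fluorophenyl member the barrier at ωB97M-V/def2-TZVP is 49.6 kcal/mol, for the trifluoroacetyl member it is 53.6 kcal/mol: the two lie 4.0 kcal/mol apart, and the 2-fluorophenyl member has the lower barrier.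

Between M06-2X/def2-TZVP and ωB97M-V/def2-TZVP the two barriers move by -3.0 kcal/mol (the 2-fluorophenyl member) and -2.4 kcal/mol (the trifluoroacetyl member); the gap between the two, counted as the trifluoroacetyl member's barrier less the 2-fluorophenyl member's, changes from +3.4 kcal/mol to +4.0 kcal/mol, by 0.6 kcal/mol.

Across 154 counted pairs of 164 reactions in this class, the same change of level moves a barrier by 2.5 kcal/mol in the median and a pair's gap by 0.3 kcal/mol, sizes without sign; eight of ten gaps move by 0.8 kcal/mol or less; counted over the 100 pairs whose gap is called at M06-2X/def2-TZVP: the same order at ωB97M-V/def2-TZVP in 98, the other order in none, too close to call in 2; the count holds this pair too.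

Should a further pair of this class come up, carry the gap over from M06-2X/def2-TZVP to ωB97M-V/def2-TZVP unchanged and allow 0.8 kcal/mol, which covers eight cases of ten; a single barrier is another matter: its median move, 2.5 kcal/mol, is at least twice the gap's, 0.3 kcal/mol; what is counted is how the change of level carries through a pair, not the error of either level.

With 0.6 kcal/mol, the move of this pair's gap lies within the 0.8 kcal/mol that eight of ten keep; and the order stands: the lower barrier is the 2-fluorophenyl member's at M06-2X/def2-TZVP and at ωB97M-V/def2-TZVP.

How often such an estimate holds was counted on some computed cases of the class; for further cases it may hold less often.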